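As drawn, `O=[S@:5]1[CH2:7][C:2](c2ccc(F)cc2)=[CH:8][CH2:4][O:6]1>>O=[S:5]=[O:6].Fc1ccc([C:2](=[CH2:7])[CH:8]=[CH2:4])cc1` has a fluorophenyl group on the ring carbon C2 of the reactant, with the fluorine para to the bond that joins this group to C2. C2 stands next to C7, a methylene carbon bonded to S5, and is joined by the drawn double bond to C8, which bears one hydrogen. As drawn, from left to right, this step is a retro-hetero-Diels-Alder loss of sulfur dioxide from a sultine to a diene. The sultine ring as drawn has six members: S5, C7, C2, C8, C4 and O6. S5 is a stereocentre and carries, beside C7 and O6, a doubly bonded oxygen outside the ring. C4 is a second methylene carbon, bonded to C8 and O6. Two bonds break in the step: C7-S5 and C4-O6. C2-C8 drops to a single bond. C7-C2 rises to a double bond, C8-C4 rises to a double bond, and O6-S5 rises to a double bond. The products are sulfur dioxide `O=S=O` and the diene `[CH2:4]=[CH:8][C:2](=[CH2:7])c1ccc(F)cc1`, with C7 and C4 as its terminal methylene ends. Both barriers count from the reactant at its lowest located minimum, at B3LYP-D3(BJ)/def2-SVP in the gas phase, with geometries and harmonic frequencies of that level; in this class one molecule passes through the saddle point. The transition state computed for this step is the exo one; the endo one lies lower in energy. The zero-point energy is the vibrational energy left at absolute zero; the saddle point's share less the starting point's is added to the electronic barrier. This step's barrier is 20.8 kcal/mol in electronic energy and 19.0 kcal/mol with zero-point energy: a correction of -1.8 kcal/mol. -1.7 kcal/mol is the median correction over 324 of the class's steps, and -1.9 kcal/mol to -1.5 kcal/mol holds four in five of them; the step told here lies inside that range. An estimate for a further step of the class: its electronic barrier with 1.7 kcal/mol taken off, give or take 0.2 kcal/mol; at least four counted steps in five bear that out. Here: 20.8 kcal/mol less 1.7 kcal/mol leaves 19.1 kcal/mol, against 19.0 kcal/mol computed: 0.1 kcal/mol apart, inside the margin.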